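Student: how does the group on sulfur get from one end of this chain to the other, and how high is the climb on the way?

Tutor: Begin with the drawing, `CC(C)/[CH:6]=[CH:7]/[CH2:1][S:5][C:8]#[N:3]>>CC(C)[C@@H:6]([CH:7]=[CH2:1])[N:3]=[C:8]=[S:5]`. On the left, C1 is a methylene carbon that carries S5, and S5 carries the cyano carbon C8, which is triple-bonded to N3. C1 is joined to C7, C7 is double-bonded to C6, and C6 bears the isopropyl group. On the right, N3 sits on C6, next to the isopropyl group, and C8 links N3 to S5, now at the tip of the chain. C7 and C1 share the double bond. So the new bond N3-C6 forms and S5-C1 breaks. C7-C6 drops to a single bond and C8-N3 drops to a double bond, while C1-C7 and C8-S5 each rise to a double bond. The reacting atoms form a ring of six atoms at the transition state.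

The step drawn here, read from left to right, is a [3,3]-sigmatropic rearrangement of an allylic cyanate or thiocyanate to an isocyanate or isothiocyanate.

The forecaster reasoned that the path would pass through a single transition state with no intermediate. The forecaster expected S5-C1 to change before N3-C6, because that long, weak bond should stretch readily while the nitrogen would still have to close on C6. The forecaster reasoned that the stabler product would put the transition state before the midpoint, but it argued that the late closing of N3-C6 would keep it central. The forecaster thought that the weak carbon-sulfur bond and the soft sulfur leaving group would make the barrier lower than in all-carbon rearrangements.

Now to the calculation. For everything along the path, the level is B3LYP-D3(BJ)/def2-SVP in the gas phase, the energies are given in electronic energy and a barrier is counted from the minimum at the reactant end of the path, unless something else is named. The bond orders are of Wiberg's kind, in the IAO basis and the charges are IAO charges.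

Keep your eye on N3-C6 and S5-C1: the point at 2% of the stretch of the path in which the bonds change has an electronic energy at B3LYP-D3(BJ)/def2-SVP in the gas phase of 5.9 kcal/mol above the minimum at the reactant end of the path, with 2.79 Å for N3-C6 (bond order 0.02), 1.99 Å for S5-C1 (0.83).

Where does the transition state lie? The transition state comes at 48% of the stretch of the path in which the bonds change. The blind forecast that the transition state would be central holds: at the transition state the two forming and breaking bonds stand, on average, at 48% of their change in bond order; under 40% counts as early and over 60% as late, so it is central; the per cent of the stretch measures something else, the place on the way.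

Do N3-C6 and S5-C1 change at one moment, or one after the other? The blind forecast that S5-C1 would change before N3-C6 along the path holds: along the path S5-C1 changes before N3-C6. S5-C1 has made half of its change by 34% of the stretch of the path in which the bonds change, and N3-C6 has made half of its change by 61% of that stretch.

How many stages does the path have? The blind forecast that the path would run in one stage holds: the path runs in one stage.

How high is the barrier? The calculation gives a barrier of 25.4 kcal/mol at ωB97M-V/def2-TZVP//B3LYP-D3(BJ)/def2-SVP in the gas phase, in electronic energy, above the minimum at the reactant end of the path. For the path itself, it finds a barrier of 17.0 kcal/mol at B3LYP-D3(BJ)/def2-SVP in the gas phase, in electronic energy, above the minimum at the reactant end of the path. The blind forecast of 26.0 kcal/mol for the barrier in electronic energy above the minimum at the reactant end of the path at B3LYP-D3(BJ)/def2-SVP in the gas phase lies 9.0 kcal/mol over the calculated value.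

Now look again at N3-C6 and S5-C1: the point at 100% of the stretch of the path in which the bonds change has an electronic energy at B3LYP-D3(BJ)/def2-SVP in the gas phase of 1.8 kcal/mol below the minimum at the reactant end of the path, with 1.50 Å for N3-C6 (bond order 0.89), 3.24 Å for S5-C1 (0.02).

The point at 100% of that stretch is not the path's end: its energy stands 8.5 kcal/mol above the minimum at the product end of the path. The step has a -10.3 kcal/mol reaction energy at B3LYP-D3(BJ)/def2-SVP in the gas phase, in electronic energy, between the minima at the two ends of the path. B3LYP-D3(BJ)/def2-SVP puts this step's reaction energy too low: on the same geometries ωB97M-V/def2-TZVP gives -3.3 kcal/mol.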